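Seeing `CCO/[CH:9]=[CH:3]/[CH2:1][O:7][C:4](C)=[CH2:6]` set beside `CCO[C@H:9]([CH2:6][C:4](C)=[O:7])[CH:3]=[CH2:1]`, the forecaster thought at once of a shift in which six atoms exchange their bonding around a ring. What the drawn structures require can be read directly. O7-C1 breaks and C6-C9 forms. C4-O7 rises to a double bond, and the oxygen ends in a ketone group. C1-C3 rises to a double bond and becomes the terminal vinyl group of the product. C6-C4 drops to a single bond, and C3-C9 drops to a single bond. A methyl group stands on C4 and an ethoxy group on C9. The path under discussion passes through a boat arrangement of the ring of six reacting atoms.

From these features the forecaster reasoned toward its estimates. It reasoned that the methyl group on C4 should make the developing ketone more stable and should take something off the barrier. The forecaster argued that the lone pair of the ethoxy oxygen could support positive character on C9 as the carbon-oxygen bond loosens. On this ground it expected a somewhat dissociative saddle point, in which the breaking bond would already be long while the new carbon-carbon contact would still be distant. The forecaster thought that the boat would pay for the eclipsing of its two three-atom fragments, and it expected this to add to the barrier. It also expected the boat to stretch both partial bonds. In overall bond reorganisation the saddle point was expected to stand about midway between the two ends of the path.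

The geometry is the natural place to begin the comparison. In the optimised reactant the bond to be broken shows an O7-C1 distance of 1.43 Å at the reactant end of the path. The saddle point has an O7-C1 distance of 2.07 Å at the transition state. On this distance, the forecast of 2.05 Å for O7-C1 was 0.02 Å too short, which counts as a hit. The carbon-carbon contact at the same point appears as a C6-C9 distance of 2.44 Å. The forecast of 2.45 Å for C6-C9 was 0.01 Å too long, which counts as a hit. Once the bond is made, the calculation finds a C6-C9 distance of 1.54 Å at the product end of the path. The stationary point carries a single imaginary frequency of 364i cm-1, and within that mode O7-C1 makes up 55% of the stretching of the two forming and breaking bonds in the imaginary mode, while C6-C9 makes up 45% of the stretching of the two forming and breaking bonds in the imaginary mode.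

Distances alone leave open how much bonding has been exchanged, and a convention is needed for that: by bond order is meant the Wiberg bond order in the IAO basis, by charge the IAO charge, at B3LYP-D3(BJ)/def2-SVP. The two partial bonds are found as O7-C1 with a bond order of 0.32 at the transition state and C6-C9 with a bond order of 0.27. The four bonds of the ring that only change their order appear as C4-O7 with a bond order of 1.41, C1-C3 with a bond order of 1.50 and C6-C4 with a bond order of 1.47, with C3-C9 with a bond order of 1.37. Expressed as progress, O7-C1 has covered 66% of the way to its product bond order, and C6-C9 has covered 28% of the way to its product bond order. O7-C1 is further along than C6-C9 at the transition state, and along the path the bonds change in one stage. The calculation also states that on average the two forming and breaking bonds stand at 47% of their change in bond order at the transition state. Concerning the position of the saddle point, the blind forecast that the transition state would be central holds: the saddle point is central.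

The charges can be followed atom by atom between the two points. For the oxygen the computed values are O7 with a charge of -0.34 e at the reactant end of the path and O7 with a charge of -0.47 e at the transition state. The carbon it leaves is described as C1 with a charge of -0.03 e at the reactant end of the path and C1 with a charge of -0.14 e at the transition state. What these values show is limited to the two points named.

The energies remain, and their convention has to be fixed beforehand: unless something else is named, an energy here is a free energy (low modes after Grimme, 1 atm) at ωB97M-V/def2-TZVP on geometries from B3LYP-D3(BJ)/def2-SVP in the gas phase, and a barrier is counted from the minimum at the reactant end of the path. Between the ends of the path there is a reaction energy in free energy (low modes after Grimme, 1 atm) between the minima at the two ends of the path at ωB97M-V/def2-TZVP//B3LYP-D3(BJ)/def2-SVP in the gas phase that comes to -14.4 kcal/mol. The boat saddle point corresponds to a barrier of 32.2 kcal/mol in free energy (low modes after Grimme, 1 atm) above the minimum at the reactant end of the path at ωB97M-V/def2-TZVP//B3LYP-D3(BJ)/def2-SVP in the gas phase. For this last quantity, the blind forecast of 34.0 kcal/mol for the barrier in free energy (low modes after Grimme, 1 atm) above the minimum at the reactant end of the path at ωB97M-V/def2-TZVP//B3LYP-D3(BJ)/def2-SVP in the gas phase was 1.8 kcal/mol too high, which counts as a hit.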